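The reactant `C#[C:9][CH2:4][CH:6](O)[C:5](C)=O` is a short chain built around C6. C6 carries a hydroxyl group and is bonded to C5, the carbonyl carbon of a methyl ketone, and to C4, a methylene carbon. C4 is bonded in turn to C9, the internal carbon of the alkyne.

The step as drawn is `C#[C:9][CH2:4][CH:6](O)[C:5](C)=O>>O[CH:6]=[CH2:4].C#[C:9][C:5](C)=O`. Reading the two sides against each other, C6-C5 breaks, C4-C9 breaks and C5-C9 forms, while C6-C4 rises to a double bond. The ethynyl group passes from C4 to C5, and the carbons C6 and C4 leave as the enol. At the saddle point the reacting atoms form a ring of four atoms.

The saddle point and the minima on both sides were optimised at B3LYP-D3(BJ)/def2-SVP. A pair of single points on those same structures is taken in turn, M06-2X/def2-TZVP and then ωB97M-V/def2-TZVP. How high is the barrier at the level of the geometry, and what do the other levels give? What reaction energy does each of them assign to the step?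

What follows is electronic energy at B3LYP-D3(BJ)/def2-SVP in the gas phase wherever nothing else is named, with each barrier counted from the minimum at the reactant end of the path. The climb to the saddle point comes to an 84.0 kcal/mol barrier in electronic energy above the minimum at the reactant end of the path at B3LYP-D3(BJ)/def2-SVP in the gas phase. The first of the pair gives an 88.7 kcal/mol barrier in electronic energy above the minimum at the reactant end of the path at M06-2X/def2-TZVP//B3LYP-D3(BJ)/def2-SVP in the gas phase. The second yields an 89.1 kcal/mol barrier in electronic energy above the minimum at the reactant end of the path at ωB97M-V/def2-TZVP//B3LYP-D3(BJ)/def2-SVP in the gas phase.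

Now the two ends of the path. The optimised minima themselves stand at a 17.4 kcal/mol reaction energy in electronic energy between the minima at the two ends of the path at B3LYP-D3(BJ)/def2-SVP in the gas phase. The first of the pair assigns them a 22.0 kcal/mol reaction energy in electronic energy between the minima at the two ends of the path at M06-2X/def2-TZVP//B3LYP-D3(BJ)/def2-SVP in the gas phase. The second assigns a 21.7 kcal/mol reaction energy in electronic energy between the minima at the two ends of the path at ωB97M-V/def2-TZVP//B3LYP-D3(BJ)/def2-SVP in the gas phase.

How large is the shift in the barrier at each single point, measured against the level of the geometry? For the first of the pair, going from B3LYP-D3(BJ)/def2-SVP to M06-2X/def2-TZVP//B3LYP-D3(BJ)/def2-SVP, in electronic energy in the gas phase, raises the barrier, counted from the minimum at the reactant end of the path, by 4.7 kcal/mol. For the second, going from B3LYP-D3(BJ)/def2-SVP to ωB97M-V/def2-TZVP//B3LYP-D3(BJ)/def2-SVP, in electronic energy in the gas phase, raises the barrier, counted from the minimum at the reactant end of the path, by 5.1 kcal/mol.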